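`N#Cc1cccc([C:7](=[CH2:8])[N-:5][N+:9]#[C:3]c2ccccc2)c1`

Which bonds have to be made and broken here, and between which atoms? Put the reaction in front of you and keep the labels C3, C8, C7, N5 and N9 in sight: `N#Cc1cccc([C:7](=[CH2:8])[N-:5][N+:9]#[C:3]c2ccccc2)c1>>N#Cc1cccc([C:7]2=[N:5][N:9]=[C:3](c3ccccc3)[CH2:8]2)c1`. As drawn, from left to right, this step is a 1,5-electrocyclisation of an N-vinyl nitrile imine.

Take the new bond to start with. C3-C8 forms, and it joins the two ends of the chain. That is the one bond you have to make. And which bond do you have to break? You will find none: every pair of atoms bonded on the left is still bonded on the right. What you find are changes in drawn bond order. Look at C7-C8: it is a double bond in the reactant and drops to a single bond. Now look at N5-C7: it is a single bond in the reactant and rises to a double bond. Then take C3-N9: it is drawn as a triple bond in the reactant and as a double bond in the product.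

What is each molecule? The reactant is an open chain, neutral overall, with a formal negative charge on N5 and a formal positive charge on N9. The product is a five-membered ring with two adjacent nitrogens, and you can draw it with no formal charges at all.

What sits at the reacting atoms? C8 is a methylene end, with two hydrogens on both sides of the arrow. C3 bears an unsubstituted phenyl ring. C7 bears a phenyl ring with a cyano group in the meta position.

Each reaction energy is the difference between the reactant and the product, each at its lowest located minimum: what the product side has, less what the reactant side has; energies, geometries and harmonic frequencies alike come from B3LYP-D3(BJ)/def2-SVP, gas phase; throughout this class one molecule becomes another; each species counts as an ideal gas at 1 atm, 298.15 K. This step has an electronic reaction energy of -41.3 kcal/mol; in free energy it stands at -37.4 kcal/mol: a correction of +3.9 kcal/mol. This correction is made of +0.8 kcal/mol in zero-point energy and thermal enthalpy and +3.1 kcal/mol in the entropy term. Class aside, over 14,077 computed steps in which one molecule becomes another, none larger than 26 non-hydrogen atoms, the middle one of the corrections is 0.0 kcal/mol; four in five stay between -1.7 kcal/mol and +2.8 kcal/mol; a step of an unknown class can go by its electronic reaction energy alone, give or take 2.8 kcal/mol. Counting this class alone, 133 steps give a median correction of +3.5 kcal/mol, four in five between +2.4 kcal/mol and +4.0 kcal/mol; this step's own correction lies inside that range. With the class known, add 3.5 kcal/mol to a further step's electronic reaction energy to get the one in free energy, with a margin of 1.1 kcal/mol (how far that range reaches from its median); neither margin says how accurate a reaction energy is at this level: each measures the spread of the correction. This step by the coarser rule: -41.3 kcal/mol unchanged, against -37.4 kcal/mol from the calculation, a gap of 3.9 kcal/mol, outside that rule's margin of 2.8 kcal/mol. By the class's rule the estimate is -41.3 kcal/mol plus 3.5 kcal/mol, or -37.8 kcal/mol: a gap of 0.4 kcal/mol to the computed -37.4 kcal/mol, inside that rule's margin of 1.1 kcal/mol; on this step the class's rule is the closer of the two. B3LYP-D3(BJ)/def2-SVP puts this step's electronic reaction energy too high: on the same geometries ωB97M-V/def2-TZVP gives -51.6 kcal/mol.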